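`N#CC[CH2:9][C:7](=O)[CH:3]=[N+:1]=[N-:6]`

Start with C7 in `N#CC[CH2:9][C:7](=O)[CH:3]=[N+:1]=[N-:6]`, and tell me what you see around it. It carries the carbonyl oxygen and has two carbon neighbours. On one side stands the methylene carbon C9, joined through a second methylene to the cyano group. On the other side stands C3, which bears one hydrogen and the diazo group, with N1 bound to C3 and N6 at the end of the chain.

Now compare that with `N#CC[CH2:9][CH:3]=[C:7]=O` and `[N:1]#[N:6]`. Which bonds does the step touch? The C3-N1 bond breaks, and N1 and N6 leave as a molecule of nitrogen. The C9-C7 bond breaks as well, and a new bond, C9-C3, forms, so C9 has changed its partner from C7 to C3. C7-C3 rises to a double bond, and N1-N6 to a triple bond. The step drawn here, read from left to right, is a Wolff rearrangement.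

Where do the structures come from? The saddle point and the minima on both sides were optimised at B3LYP-D3(BJ)/def2-SVP in the gas phase, and every other level here is a single point on those structures. That leaves you with open questions. How high is the barrier, what is the reaction energy, and what does each other level give for the two? Energies are given in electronic energy at B3LYP-D3(BJ)/def2-SVP in the gas phase, unless something else is named, and a barrier is counted from the reactant at its lowest located minimum. The calculation gives a barrier of 44.8 kcal/mol in electronic energy above the reactant at its lowest located minimum at B3LYP-D3(BJ)/def2-SVP in the gas phase. Beside it stands a reaction energy in electronic energy between the separate, relaxed molecules of the two sides at B3LYP-D3(BJ)/def2-SVP in the gas phase that comes to -21.4 kcal/mol.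

Take the same basis set with the dispersion term left out: what does B3LYP/def2-SVP give? You read a barrier of 45.3 kcal/mol in electronic energy above the reactant at its lowest located minimum at B3LYP/def2-SVP//B3LYP-D3(BJ)/def2-SVP in the gas phase, together with a reaction energy in electronic energy between the separate, relaxed molecules of the two sides at B3LYP/def2-SVP//B3LYP-D3(BJ)/def2-SVP in the gas phase that comes to -23.8 kcal/mol. Going from B3LYP-D3(BJ)/def2-SVP to B3LYP/def2-SVP//B3LYP-D3(BJ)/def2-SVP, in electronic energy in the gas phase, moves the barrier, counted from the reactant at its lowest located minimum, by 0.5 kcal/mol, which counts as about the same.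

Now put the dispersion term back and change the basis set alone. What do you get from B3LYP-D3(BJ)/def2-TZVP? Here you find a barrier of 39.1 kcal/mol in electronic energy above the reactant at its lowest located minimum at B3LYP-D3(BJ)/def2-TZVP//B3LYP-D3(BJ)/def2-SVP in the gas phase. With it comes a reaction energy in electronic energy between the separate, relaxed molecules of the two sides at B3LYP-D3(BJ)/def2-TZVP//B3LYP-D3(BJ)/def2-SVP in the gas phase that comes to -27.1 kcal/mol. Going from B3LYP-D3(BJ)/def2-SVP to B3LYP-D3(BJ)/def2-TZVP//B3LYP-D3(BJ)/def2-SVP, in electronic energy in the gas phase, lowers the barrier, counted from the reactant at its lowest located minimum, by 5.7 kcal/mol.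

Two further functionals remain, each with that same basis set. What about ωB97X-D/def2-TZVP? Its single point gives a barrier of 39.7 kcal/mol in electronic energy above the reactant at its lowest located minimum at ωB97X-D/def2-TZVP//B3LYP-D3(BJ)/def2-SVP in the gas phase. The products then stand at a reaction energy in electronic energy between the separate, relaxed molecules of the two sides at ωB97X-D/def2-TZVP//B3LYP-D3(BJ)/def2-SVP in the gas phase that comes to -29.3 kcal/mol. Going from B3LYP-D3(BJ)/def2-SVP to ωB97X-D/def2-TZVP//B3LYP-D3(BJ)/def2-SVP, in electronic energy in the gas phase, lowers the barrier, counted from the reactant at its lowest located minimum, by 5.1 kcal/mol.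

And the final level, ωB97M-V/def2-TZVP? The computed values are a barrier of 34.6 kcal/mol in electronic energy above the reactant at its lowest located minimum at ωB97M-V/def2-TZVP//B3LYP-D3(BJ)/def2-SVP in the gas phase and a reaction energy in electronic energy between the separate, relaxed molecules of the two sides at ωB97M-V/def2-TZVP//B3LYP-D3(BJ)/def2-SVP in the gas phase that comes to -32.3 kcal/mol. Going from B3LYP-D3(BJ)/def2-SVP to ωB97M-V/def2-TZVP//B3LYP-D3(BJ)/def2-SVP, in electronic energy in the gas phase, lowers the barrier, counted from the reactant at its lowest located minimum, by 10.2 kcal/mol.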